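`CC/[CH:7]=[N+:2](/C)[O-:5].C[C:1]#[C:9]CC#N>>CC[C@@H:7]1[N:2](C)[O:5][C:9](CC#N)=[C:1]1C`

`CC(=O)/[CH:7]=[N+:2](/C)[O-:5].C[C:1]#[C:9]CC#N>>CC(=O)[C@H:7]1[N:2](C)[O:5][C:9](CC#N)=[C:1]1C`

The pair shown is made of two reactions of a single class: from left to right as drawn, a 1,3-dipolar cycloaddition of a nitrone to an alkyne each time.

One group is swapped between the two schemes: the ethyl member has an ethyl group on C7, and the acetyl member has an acetyl group there. On the left-hand side of each reaction stand two molecules. One is the nitrone, where C7 is double-bonded to N2, and N2 carries a methyl group and O5, with a formal plus charge on N2 and a formal minus charge on O5. The other is the alkyne, with a triple bond C1-C9, a methyl group on C1 and a cyanomethyl group on C9. On the right-hand side of each reaction stands one molecule, with a ring of five atoms: C7, N2, O5, C9 and C1. It has two bonds that the left-hand side lacks: C7-C1 and O5-C9. C7-N2 drops to a single bond. C1-C9 is a double bond on the right-hand side. The formal charges are gone. No bond drawn on the left-hand side is missing altogether on the right. The changed group stands directly on C7, an atom whose bonds change: on the left-hand side on the carbon double-bonded to N2, on the right-hand side on the ring carbon bonded to N2 and C1.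

Two reaction energies within 1.0 kcal/mol of each other are too close to call; otherwise the more negative one is named as the lower; either member's reaction energy is a difference between the separate, relaxed molecules of the two sides: right-hand side less left-hand side; structures are not part of the comparison: reactants and products are those optimised at B3LYP-D3(BJ)/def2-SVP for both levels; neither the kind of energy nor the medium changes: each number is an electronic reaction energy in the gas phase.

The reaction energies at B3LYP/def2-SVP are -40.2 kcal/mol (the ethyl member) and -39.0 kcal/mol (the acetyl member): the ethyl member is lower in reaction energy by 1.2 kcal/mol.

At B3LYP-D3(BJ)/def2-SVP the reaction energy of the ethyl member is -49.1 kcal/mol and that of the acetyl member -47.7 kcal/mol; the difference comes to 1.4 kcal/mol, and the lower value belongs to the ethyl member.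

Subtracting the ethyl member's reaction energy from the acetyl member's gives the energy of a formal exchange: the acetyl member's reaction forwards, the ethyl member's backwards.

As the level changes, the ethyl member's reaction energy shifts by -8.9 kcal/mol, the acetyl member's by -8.7 kcal/mol; the difference was +1.2 kcal/mol and becomes +1.4 kcal/mol: a change of 0.2 kcal/mol.

For this class the count runs over 301 pairs, which draw on 307 reactions: the median shift of a reaction energy is 6.6 kcal/mol in size, the median change of a difference 0.6 kcal/mol; eight in ten differences change by 1.3 kcal/mol or less; 211 pairs can be ranked at B3LYP/def2-SVP, and at B3LYP-D3(BJ)/def2-SVP the ranking is unchanged in 178, reversed in none and lost, as too close, in 33; this pair is part of that count.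

Given a further pair from this class, no correction is applied: the difference at B3LYP/def2-SVP is taken over at B3LYP-D3(BJ)/def2-SVP, and eight times out of ten that misses by 1.3 kcal/mol or less; the lower member stays the lower in 178 of 211 pairs that can be ranked; for a single reaction energy the median shift is 6.6 kcal/mol, two times the difference's 0.6 kcal/mol or more; the accuracy of either level is not what these counts test.

Held against that rule, this pair's difference changes by 0.2 kcal/mol, within the rule's 1.3 kcal/mol; the ethyl member stays the lower member, at B3LYP/def2-SVP and at B3LYP-D3(BJ)/def2-SVP.

How often such an estimate holds was counted on some computed cases of the class; for further cases it may hold less often.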